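Let us start with what is drawn. One partner is `[H]/[N:6]=[N:7]/[CH3:4]`: a methyl group on N7, a double bond between N7 and N6, and one hydrogen on N6. The methyl carbon is C4, and H4 is one of its hydrogens. The other partner is `[CH2:1]=[NH:2]`, a methylene end C1 doubly bonded to N2, which carries a hydrogen of its own. The product is `C=NNNC`, a single chain.

Comparing the two sides tells us which bonds must change. H4-C1 forms. N6-N2 forms. C4-H4 breaks. C4-N7 rises to a double bond, N7-N6 drops to a single bond, and C1-N2 drops to a single bond. The reacting atoms C4, H4, C1, N2, N6 and N7 make up a ring of six atoms at the transition state.

What would one expect from the structures alone? The forecaster reasoned that the diazene partner should give up its hydrogen readily, and that the imine carbon should take it readily. It reasoned that the two nitrogens, each with a lone pair, would repel each other until the hydrogen transfer had put negative character on the imine nitrogen. The forecaster concluded that the hydrogen shift would come first and the nitrogen-nitrogen closure afterward, so that the path through its one transition state should run in two stages. The forecaster thought that the many heteroatoms should bring the barrier below that of a hydrocarbon analogue, while the partial loss of a carbon-hydrogen bond should still cost something. With the hydrogen in mid-transfer, the transition state was expected to lie midway between the two ends.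

Now we walk the path. Two conventions go on the board beforehand: energies are given in electronic energy at B3LYP-D3(BJ)/def2-SVP in the gas phase, unless something else is named, and a barrier is counted from the complex of the two partners; and the bond orders are of Wiberg's kind, in the IAO basis.

On the reactant side we look at how close H4 stands to C1 and N6 to N2, and at what C4 still keeps of its hydrogen: at 24% of the stretch of the path in which the bonds change the electronic energy at B3LYP-D3(BJ)/def2-SVP in the gas phase is 27.6 kcal/mol above the complex of the two partners, with H4-C1 at 1.85 Å (bond order 0.07), N6-N2 at 2.06 Å (0.20), C4-H4 at 1.11 Å (0.86).

Where is the top? In the calculation the transition state lies at 53% of the stretch of the path in which the bonds change. There the climb comes out as a 43.2 kcal/mol barrier in electronic energy above the complex of the two partners at B3LYP-D3(BJ)/def2-SVP in the gas phase. On the same geometries the second level gives a 48.4 kcal/mol barrier in electronic energy above the complex of the two partners at ωB97M-V/def2-TZVP//B3LYP-D3(BJ)/def2-SVP in the gas phase. As to the height, the blind forecast of 27.0 kcal/mol for the barrier in electronic energy above the complex of the two partners at B3LYP-D3(BJ)/def2-SVP in the gas phase came out 16.2 kcal/mol too low. The blind forecast that the transition state would be central holds: judged by how far the bond changes have come, the transition state is central.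

How do the three bonds compare at the top? The computed bond orders say that at the transition state, H4-C1, N6-N2 and C4-H4 are about equally far along. Concerning the sequence, the blind forecast that H4-C1 would change before N6-N2 along the path has the numbers leaning against it: the bond orders on the reactant side put N6-N2 ahead, though it does not lead by enough on every measure for a firm call. On the shape of the path, the forecast that the path would run in two stages does not hold: the path has a single stage.

Beyond the top we look at the same three contacts once again, now on the product side: at 76% of the stretch of the path in which the bonds change the electronic energy at B3LYP-D3(BJ)/def2-SVP in the gas phase is 29.8 kcal/mol above the complex of the two partners, with H4-C1 at 1.12 Å (bond order 0.84), N6-N2 at 1.72 Å (0.84), C4-H4 at 1.76 Å (0.11).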